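`CO[C:4]1=[CH:6][C@@H:9](c2ccncc2)[C:1]1=O`

A methoxy group sits on C4, a pyridine ring on C9, joined through the ring carbon opposite its nitrogen, and a carbonyl oxygen on C1, in the step `CO[C:4]1=[CH:6][C@@H:9](c2ccncc2)[C:1]1=O>>CO[C:4](/[CH:6]=[CH:9]\c1ccncc1)=[C:1]=O`. The step drawn here, read from left to right, is an electrocyclic ring opening of a cyclobutenone to a vinylketene.

What is the molecule on the left? It is a four-membered carbon ring that carries a ketone. Its one carbon-carbon double bond lies between C4 and C6. C9 is its one stereocentre and bears a single hydrogen.

What is the molecule on the right? It is an open chain, and the pyridine ring is the one ring it has. C1 is the central carbon of the ketene, with double bonds to its oxygen and to C4. C9 is a stereocentre no longer, and the new alkene as drawn has C4 and the pyridine ring on the same side.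

Which bond is gone? C1-C9 breaks. No bond on the right joins a pair of atoms that was unbonded on the left.

What becomes of the bonds that remain in the chain of four carbons? C1-C4 rises to a double bond, C6-C9 rises to a double bond, and C4-C6 drops to a single bond.

For both reaction energies the reactant side's energy is taken off the product side's: a difference between the minima at the two ends of the path; the geometries, the harmonic frequencies and the energies all come from one level, B3LYP-D3(BJ)/def2-SVP in the gas phase; the class is one in which one molecule becomes another; each species counts as an ideal gas at 1 atm, 298.15 K. This step's reaction energy: 10.6 kcal/mol in electronic energy, 9.0 kcal/mol in free energy; the correction is -1.6 kcal/mol. The number of molecules stays the same, so translation and nearly all rotation carry over: the entropy term alone comes to -1.1 kcal/mol; the rest of the correction, -0.5 kcal/mol, is zero-point energy and thermal enthalpy. Class aside, over 550 computed steps in which one molecule becomes another, none larger than 23 non-hydrogen atoms, the median of the corrections is +0.7 kcal/mol and four in five fall between -1.8 kcal/mol and +3.6 kcal/mol; a step of an unknown class can go by this: add 0.7 kcal/mol to its electronic reaction energy, give or take 2.9 kcal/mol. -1.6 kcal/mol is the median correction of 127 counted steps of this one class; four in five of them lie from -2.4 kcal/mol to -0.8 kcal/mol; the step told here stands inside that range. With the class known, take 1.6 kcal/mol off a further step's electronic reaction energy to get the one in free energy, with a margin of 0.8 kcal/mol, that range's farthest reach from its median; what the margin covers is the correction's spread, not the error of a reaction energy. For this step the coarser estimate is 11.3 kcal/mol, the computed value 9.0 kcal/mol: 2.3 kcal/mol away, inside the coarser rule's margin of 2.9 kcal/mol. The class's rule on this step: 10.6 kcal/mol less 1.6 kcal/mol gives 9.0 kcal/mol, which is the computed value to the tenth; the nearer estimate is the class's.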